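What has to happen to the bonds in `[F:8][C:3][F:4].Fc1ccc([C:6]#[C:5]c2ccccc2)cc1>>Fc1ccc([C:6]2=[C:5](c3ccccc3)[C@@:3]2([F:8])[F:4])cc1`, and what barrier does this step have?

Two new bonds have to be made, C3-C6 and C3-C5, C6-C5 drops to a double bond, and no bond is drawn as broken. The step drawn here, read from left to right, is an addition of a singlet carbene to an alkyne (a cyclopropene forms).

Take the two molecules one at a time. The carbene is difluorocarbene, `[F:8][C:3][F:4]`: its carbon, C3, is bonded to just two atoms, F8 and F4, and it carries no formal charge. The alkyne is `Fc1ccc([C:6]#[C:5]c2ccccc2)cc1`, a diaryl alkyne with two different ends. Its triple bond joins C6 and C5, and neither of these carbons carries a hydrogen. C5 bears an unsubstituted phenyl ring. C6 bears a phenyl ring with a fluorine para to the alkyne, a para-fluorophenyl group.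

Both new bonds end on C3, so this one carbon becomes linked to both ends of the former triple bond. The step joins two molecules into one, and every atom of both stands in the product. The two six-membered aryl rings pass into the product as drawn in the alkyne.

What is new in the product is a three-membered ring of carbon atoms with one double bond in it. C3 is now the ring member that bears two fluorines and two ring bonds, while C5 bears the phenyl ring and C6 the para-fluorophenyl ring, one at each end of the ring double bond.

Gas phase, electronic energies, barriers from the complex of the two partners; the geometries come from B3LYP-D3(BJ)/def2-SVP. The two molecules first bind to a complex that lies 5.1 kcal/mol below them at B3LYP-D3(BJ)/def2-SVP; from the separated molecules the saddle point stands at 0.5 kcal/mol: the barriers here count from the complex, where the climb starts. Keep basis-set superposition in mind: with a double-zeta basis, partners that sit close use each other's basis functions, so the complex and the saddle point both come out a few kcal/mol too low relative to the separated molecules. 5.6 kcal/mol at B3LYP-D3(BJ)/def2-SVP, 5.6 kcal/mol at B3LYP-D3(BJ)/def2-TZVP: this step's barrier moves by 0.0 kcal/mol between the two. Eight of ten of the 111 steps of its class computed alike show a move between 0.0 kcal/mol and +1.1 kcal/mol, with a median of +0.6 kcal/mol: this step lies at the lower edge of that span. In eight of ten or more of these steps the class's median, added to the barrier at B3LYP-D3(BJ)/def2-SVP, gave the barrier at B3LYP-D3(BJ)/def2-TZVP to within 0.6 kcal/mol: on a next step of the class computed alike allow for that much. On this step itself 5.6 kcal/mol with the median added gives 6.2 kcal/mol, 0.6 kcal/mol from the 5.6 kcal/mol at B3LYP-D3(BJ)/def2-TZVP: within that allowance; with nothing added the two barriers lie 0.0 kcal/mol apart; this step is itself among the 111 steps counted.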